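Groups first, with the step as drawn: `COC(=O)C[C@:5]1(c2ccccc2)[CH2:8][C:2](=O)[O:3]1>>COC(=O)C[C:5](c1ccccc1)=[CH2:8].O=[C:2]=[O:3]`. On the left, C5 carries a phenyl group and a side chain made of a methylene and then a methyl ester. C5 also has bonds to C8 and O3, and it bears no hydrogen. C8 is a plain ring methylene, bonded to C5 on one side and C2 on the other. C2 is a carbonyl carbon, and O3 links it back to C5, so the ring has four atoms: C5, C8, C2 and O3. That makes the reactant a beta-lactone with all of its substituents on C5.

On the right there is no lactone ring. C5 and C8 are the two ends of an alkene, with C8 as a terminal methylene and C5 holding the phenyl group and the side chain. C2 and O3 have left as carbon dioxide. The four ring bonds are C8-C5, C8-C2, O3-C2 and C5-O3. Of these, C8-C2 and C5-O3 break. C8-C5 rises to a double bond, and O3-C2 rises to a double bond. One molecule goes in and two come out, with no outside partner. C5 is a stereocentre in the reactant and is not one in the alkene. The phenyl ring and the methyl ester appear unchanged on both sides of the arrow.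

What does the barrier for this step come to?

Each number in a solvent rests on single points at the gas-phase geometries, in electronic energy at B3LYP-D3(BJ)/def2-SVP, and is set against the gas phase; the barrier is counted from the minimum at the reactant end of the path; up to 0.5 kcal/mol counts as about the same. The calculation finds a barrier of 27.8 kcal/mol in the gas phase. The carbonyl oxygen on C2 carries no label and ends up as the second oxygen of carbon dioxide. In acetonitrile the conductor-like model lowers the barrier by 4.5 kcal/mol and SMD lowers it by 3.7 kcal/mol. In toluene the conductor-like model lowers the barrier by 2.3 kcal/mol and SMD lowers it by 1.8 kcal/mol. Of the two solvents in the conductor-like model, acetonitrile gives the lower barrier, by 2.2 kcal/mol. Charges are IAO charges. The labelled atoms are C5, the ring carbon bearing the phenyl group and the side chain, C8, the ring methylene, C2, the carbonyl carbon, and O3, the ring oxygen; at them C8-C2 and C5-O3 break, while C8-C5 and O3-C2 rise to double bonds. At the transition state the labelled atoms bear 0.21 e more charge, signs aside, than at the reactant end of the path. Take 100 steps computed alike whose labelled atoms bear over 0.10 e more charge, signs aside, at the transition state: acetonitrile in the conductor-like model lowers the barrier in 62 of them, leaves it about the same in 21 and raises it in 17; this step is among the 62 with the lower barrier; in SMD acetonitrile lowers this step's barrier. With the geometries unchanged, a better level, ωB97M-V/def2-TZVP, gives this step a gas-phase barrier of 36.9 kcal/mol.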